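`[CH2:4]=[N+:1]=[N-:6].COC(=O)c1ccc([C:7]#[C:2]C)cc1`

One group is all that differs. On C7 one alkyne carries a 4-(methoxycarbonyl)phenyl group and the other a difluoromethyl group. I write out the first reaction: `[CH2:4]=[N+:1]=[N-:6].COC(=O)c1ccc([C:7]#[C:2]C)cc1>>COC(=O)c1ccc([C:7]2=[C:2](C)[CH2:4][N:1]=[N:6]2)cc1`. Now the second: `[CH2:4]=[N+:1]=[N-:6].C[C:2]#[C:7]C(F)F>>C[C:2]1=[C:7](C(F)F)[N:6]=[N:1][CH2:4]1`. Both start from the same partner, `[CH2:4]=[N+:1]=[N-:6]`. Its carbon is C4, its central nitrogen N1, its end nitrogen N6. The alkyne carbons are C2, which bears a methyl group, and C7, which bears the varied group.

I read the bonds off the drawing. C4-C2 forms. N6-C7 forms. C4-N1 drops to a single bond, and C2-C7 drops from a triple to a double bond. A five-membered ring closes, with C4, N1, N6, C7 and C2 in it.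

Where does the change sit? Directly on C7, an atom that takes on a new bond. In the first member the ester group stands further off, para to C7 on the benzene ring. I write down what is open. How high is the barrier in each member? What do N6-C7 and C4-C2 look like at each transition state? Where does each path end?

Energies next. The setting, unless another is named: electronic energy, ωB97M-V/def2-TZVP//B3LYP-D3(BJ)/def2-SVP, the gas phase, with a barrier measured from the complex of the two partners. In the calculation, from the difluoromethyl member to the 4-(methoxycarbonyl)phenyl member the barrier in electronic energy above the complex of the two partners at ωB97M-V/def2-TZVP//B3LYP-D3(BJ)/def2-SVP in the gas phase goes up by 3.2 kcal/mol, from 19.0 kcal/mol to 22.2 kcal/mol.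

Now the transition states, one member beside the other. The group sits on C7. The bond to ask about next is N6-C7. How long is it in each member? In the optimised structures, N6-C7 at the transition state of the 4-(methoxycarbonyl)phenyl member, 2.50 Å, is longer than that bond at the transition state of the difluoromethyl member, 2.35 Å. Then the other new bond. C4-C2 joins the methylene carbon to C2, the neighbour of C7. How long is that one? I find that C4-C2 at the transition state of the difluoromethyl member, 2.24 Å, is longer than that bond at the transition state of the 4-(methoxycarbonyl)phenyl member, 2.16 Å.

Lengths are one measure. Bond orders are another. The bond orders are of Wiberg's kind, in the IAO basis, at B3LYP-D3(BJ)/def2-SVP. How far have the forming bonds come in each member? The mean share of their change in bond order that the two forming bonds have made at the transition state of the difluoromethyl member, 26%, and that at the transition state of the 4-(methoxycarbonyl)phenyl member, 25%, are about the same. In the 4-(methoxycarbonyl)phenyl member, which of its two new bonds has come further? At the transition state of the 4-(methoxycarbonyl)phenyl member, C4-C2 is further along than N6-C7. How evenly do the two bonds change across the pair? The synchronicity at the transition state of the 4-(methoxycarbonyl)phenyl member, 0.68, is smaller than that at the transition state of the difluoromethyl member, 0.81. And where on the path does the saddle point stand? The transition state is early in both members.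

I turn to the far end of the path, the two rings as drawn. For these I find that the reaction energy in electronic energy between the minima at the two ends of the path at ωB97M-V/def2-TZVP//B3LYP-D3(BJ)/def2-SVP in the gas phase for the 4-(methoxycarbonyl)phenyl member, -51.3 kcal/mol, is higher than that for the difluoromethyl member, -54.7 kcal/mol.

Does the N6-C7 distance at the transition state go along with the barrier here?

In this pair the lower barrier in electronic energy above the complex of the two partners at ωB97M-V/def2-TZVP//B3LYP-D3(BJ)/def2-SVP in the gas phase goes with the shorter N6-C7 distance at the transition state.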